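`C=[CH:8][N:9]=O.[H]/[N:4]=[CH:3]/N`

A vinyl group sits on the nitroso nitrogen N9 of one molecule, and an amino group sits on the carbon C3 of the other, as drawn in `C=[CH:8][N:9]=O.[H]/[N:4]=[CH:3]/N>>C=[CH:8][NH:4][CH:3](N)[N:9]=O`. Sorted by what happens to the bonds, this step stands with steps that start from two molecules, from a public data set, recomputed at one level, in which likewise two carbon-nitrogen bonds form, a carbon-nitrogen bond breaks and a carbon-nitrogen double bond becomes a single bond. Of a structure only the changing bonds, and which of them have an atom in common, decide on membership; 10 non-hydrogen atoms is the largest member's size. One molecule is nitrosoethene: N9 carries a double bond to oxygen and a single bond to C8, the vinyl carbon that bears one hydrogen. The partner is formamidine: C3 bears one hydrogen and the amino group and is double-bonded to N4, which bears one hydrogen. C3-N9 forms as a new bond, joining the formamidine carbon to the nitroso nitrogen. N4-C8 forms as a new bond, joining the double-bonded nitrogen of formamidine to the vinyl carbon. C8-N9 breaks, and the vinyl group is lost from the nitroso nitrogen. C3-N4 drops to a single bond. At the saddle point the reacting atoms C3, N4, C8 and N9 form a ring of four atoms. The product has the nitroso group on C3, beside the amino group and one hydrogen, and the vinyl group on N4, beside one hydrogen. Measured from the separated molecules, the two barriers share one level, B3LYP-D3(BJ)/def2-SVP in the gas phase, which also gave geometries and harmonic frequencies; in this class two molecules meet at the saddle point. The energy that vibrations keep at absolute zero, the zero-point energy, differs between starting point and saddle point: that difference is added to the electronic barrier. This step's barrier: 47.5 kcal/mol in electronic energy, 47.9 kcal/mol with zero-point energy; the correction is +0.4 kcal/mol. Among 102 steps of this class the correction runs from +0.1 kcal/mol to +1.9 kcal/mol in four cases of five, with +1.2 kcal/mol as its median; the step told here lies inside that range. A margin of 1.1 kcal/mol around the electronic barrier plus 1.2 kcal/mol took in at least four in five of these steps: keep it for a further step. For this step the sum is 48.7 kcal/mol, the computed barrier 47.9 kcal/mol: a gap of 0.8 kcal/mol, inside the margin. B3LYP-D3(BJ)/def2-SVP puts this step's electronic barrier too low: on the same geometries ωB97M-V/def2-TZVP gives 56.7 kcal/mol.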